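On the azide chain of `O=[N+]([O-])c1ccc([N:2]=[N+:3]=[N-:6])cc1`, N2 carries the aryl ring, N3 sits in the middle with a formal positive charge, and N6 is the free end with a formal negative charge. A nitro group stands on the aryl ring opposite N2. In `C1[CH:4]=[CH:9]1`, C4 and C9 share the double bond of a three-membered ring, and a methylene group joins them. For the names used below, partner A is `[N-:6]=[N+:3]=[N:2]c1ccc([N+](=O)[O-])cc1`, which bears N2, N3 and N6, and partner B is `[CH:9]1=[CH:4]C1`, which bears C4 and C9.

Which bonds must change? N2-C4 forms and N6-C9 forms, and the product is `O=[N+]([O-])c1ccc([N:2]2[N:3]=[N:6][C@H:9]3C[C@@H:4]23)cc1`. C4-C9 drops to a single bond, and so does N2-N3. The reacting atoms N2, N3, N6, C9 and C4 make up a ring of five atoms.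

What would one expect from the drawing alone? The forecaster reasoned that the small ring should release part of its stored energy as its two alkene carbons pyramidalise on the way to the saddle point. It reasoned further that the nitro group should make the azide a good acceptor for the filled alkene orbital, so that the climb should be an easy one. The forecaster argued that the alkene is symmetric, so that any unevenness should come from the azide. The free end N6 was thought to be the most electrophilic site, while N2 was thought to be shielded by its aryl group. The bond at N6 was therefore expected to be the shorter and the further developed of the two.

How long are the forming bonds at the saddle point? The optimised structure shows 2.28 Å for N2-C4 and 2.21 Å for N6-C9 at the transition state. The forecast of 2.25 Å for N2-C4 is 0.03 Å shorter than the calculated value and counts as a hit. For the other contact, the forecast of 2.10 Å for N6-C9 is 0.11 Å shorter than the calculated value and counts as a hit.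

How far has each bond come? Here the bond orders are of Wiberg's kind, in the IAO basis and the charges are IAO charges, at B3LYP-D3(BJ)/def2-SVP. By that count, the bond order of N2-C4 at the transition state, 0.23, and that of N6-C9, 0.28, are about the same. On the question of which bond has gone further, the blind forecast that N6-C9 would be further along than N2-C4 at the transition state stays open: the calculation does not settle it.

Where between the two ends does this point lie? In the calculation, on average the two forming bonds stand at 25% of their change in bond order at the transition state, and the transition state is early.

Which way does charge move? At the saddle point partner A has taken up 0.06 e of charge at the transition state.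

How high is the barrier? For the energies, the level is ωB97M-V/def2-TZVP//B3LYP-D3(BJ)/def2-SVP in the gas phase and the energies are given in electronic energy, unless something else is named; a barrier is counted from the separated molecules. The climb comes out as a 13.7 kcal/mol barrier in electronic energy above the separated molecules at ωB97M-V/def2-TZVP//B3LYP-D3(BJ)/def2-SVP in the gas phase. The blind forecast of 11.0 kcal/mol for the barrier in electronic energy above the separated molecules at ωB97M-V/def2-TZVP//B3LYP-D3(BJ)/def2-SVP in the gas phase lies 2.7 kcal/mol under the calculated value.

Where does the step end? The computed end point corresponds to a reaction energy of -57.7 kcal/mol in electronic energy between the separate, relaxed molecules of the two sides at ωB97M-V/def2-TZVP//B3LYP-D3(BJ)/def2-SVP in the gas phase.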